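Let us start with what the forecaster had in front of it: the structures, the bonds that change, the level, the medium and the question. It had no number of the calculation, neither an energy nor a distance. We can stand in the same place for a while, with nothing on the board but the drawing. We put the step up now: `C[Si](C)(C)C[C:4](C)=[O+:7][BH3-:1]>>C[Si](C)(C)C[C@@H:4](C)[O:7][BH2:1]`.

The step drawn here, read from left to right, is a hydride shift from boron to carbon in the Lewis adduct of a borane and a carbonyl compound.

Take the left side slowly. O7 is bonded to B1 and double-bonded to C4, with the formal positive charge on O7 and the formal negative charge on B1. C4 carries a methyl group and a trimethylsilylmethyl group, and the silicon atom lies two bonds from C4. B1 carries three hydrogens, and H1 is the one we follow. On the right side, the former H1 is bonded to C4, and C4 is a stereocentre. O7 is singly bonded to C4 and to B1, and the formal charges are gone. So H1-C4 forms, B1-H1 breaks and C4-O7 drops to a single bond.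

Now the reasoning from those structures. The forecaster reasoned that coordination of O7 to boron would leave C4 electron-poor and ready for the hydride. It thought the silicon should make C4 somewhat less hungry for hydride and raise the barrier a little. The forecaster assumed that H1 would already be held close to C4 in the complex. It also expected a strongly exothermic step, and it judged that these points should hold the barrier down. The forecaster expected an early transition state because it assumed a strongly exothermic step. It pictured B1-H1 stretched only moderately beyond its normal length. It expected H1-C4 to be still long and well over its final value.

We leave that standing and turn to the calculation. Before any energy goes on the board, unless something else is named, an energy here is an electronic energy at ωB97M-V/def2-TZVP on geometries from B3LYP-D3(BJ)/def2-SVP in the gas phase, and a barrier is counted from the reactant at its lowest located minimum. The optimised saddle point has a single imaginary frequency of 235i cm-1, and the path has a single stage.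

How high is that saddle point? The calculation gives a barrier in electronic energy above the reactant at its lowest located minimum at ωB97M-V/def2-TZVP//B3LYP-D3(BJ)/def2-SVP in the gas phase that comes to 16.1 kcal/mol. The blind forecast of 10.0 kcal/mol for the barrier in electronic energy above the reactant at its lowest located minimum at ωB97M-V/def2-TZVP//B3LYP-D3(BJ)/def2-SVP in the gas phase was 6.1 kcal/mol too low. For the two sides of the drawn equation, we write down a -25.9 kcal/mol reaction energy in electronic energy between the separate, relaxed molecules of the two sides at ωB97M-V/def2-TZVP//B3LYP-D3(BJ)/def2-SVP in the gas phase.

Next come the distances, beginning with the bond that forms. The path ends with H1-C4 measuring 1.10 Å at the product end of the path, and the saddle point has H1-C4 measuring 2.00 Å at the transition state. The forecast of 1.55 Å for H1-C4 was 0.45 Å too short.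

We move across to the boron side of the drawing. The path opens with B1-H1 measuring 1.23 Å at the reactant end of the path, and the saddle point has B1-H1 measuring 1.25 Å at the transition state. The forecast of 1.32 Å for B1-H1 was 0.07 Å too long, which counts as a hit.

What moves in the imaginary mode itself? Of the stretching of the two forming and breaking bonds in the imaginary mode, H1-C4 makes up 99%.

For the remaining questions we need one more convention on the board: bond orders are Wiberg bond orders in the IAO basis and charges are IAO charges, at B3LYP-D3(BJ)/def2-SVP. The saddle point carries H1-C4 with a bond order of 0.08 at the transition state and B1-H1 with a bond order of 0.84. Around O7, the calculation has C4-O7 with a bond order of 1.35 and B1-O7 with a bond order of 0.60.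

What about the atoms at the two ends of the moving hydrogen's journey? Boron starts with -0.27 e on B1 at the reactant end of the path and carries -0.20 e on B1 at the transition state. The hydrogen H1 starts with -0.04 e on H1 at the reactant end of the path and carries -0.02 e on H1 at the transition state.

How far have the two drawn bonds come at the saddle point? H1-C4 has made 7% of its change in bond order, and B1-H1 has made 12% of its change in bond order. On average the two forming and breaking bonds stand at 10% of their change in bond order. The blind forecast that the transition state would be early holds: this is an early transition state.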